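On one side stands `C=C/[CH:1]=[N+:3](/C)[O-:4]`. C1 carries a vinyl group and one hydrogen, and it is joined to N3, which bears a methyl group and O4. N3 has the positive formal charge and O4 the negative one. On the other side stands `COC[N:9]=[CH2:2]`. C2 is a bare methylene end, and N9 carries a methoxymethyl group, with its ether oxygen one carbon away from the nitrogen.

What do these two make? The drawn product is `C=C[C@H:1]1[N:3](C)[O:4][N:9](COC)[CH2:2]1`, which holds a five-membered ring and no formal charge. Two bonds form, C1-C2 and O4-N9. C1-N3 drops to a single bond, and C2-N9 drops to a single bond as well. The vinyl group stays on C1, and the methoxymethyl group stays on N9.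

As drawn, from left to right, this step is a 1,3-dipolar cycloaddition of a nitrone to an imine. This way round is computed here as a rival to the other one; whether partners of these two kinds take it in an experiment is not said here.

The saddle point in question has the exo shape. How high does it stand above the two starting molecules? And what becomes of that height when the kind of energy, the level of theory or the surroundings change?

One convention comes before any energy: unless something else is named, an energy here is an electronic energy at ωB97M-V/def2-TZVP on geometries from B3LYP-D3(BJ)/def2-SVP in the gas phase, and a barrier is counted from the separated molecules. On that footing, the calculation finds a barrier of 24.5 kcal/mol in electronic energy above the separated molecules at ωB97M-V/def2-TZVP//B3LYP-D3(BJ)/def2-SVP in the gas phase.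

What does each further kind of energy make of the same saddle point? Zero-point energy comes first, with a barrier of 26.0 kcal/mol in electronic energy with zero-point energy above the separated molecules at ωB97M-V/def2-TZVP//B3LYP-D3(BJ)/def2-SVP in the gas phase. Enthalpy is next, with a barrier of 25.3 kcal/mol in enthalpy above the separated molecules at ωB97M-V/def2-TZVP//B3LYP-D3(BJ)/def2-SVP in the gas phase. Free energy opens with a barrier of 38.9 kcal/mol in free energy (harmonic, 1 atm) above the separated molecules at ωB97M-V/def2-TZVP//B3LYP-D3(BJ)/def2-SVP in the gas phase. The treatment of low modes brings a barrier of 39.5 kcal/mol in free energy (low modes after Grimme, 1 atm) above the separated molecules at ωB97M-V/def2-TZVP//B3LYP-D3(BJ)/def2-SVP in the gas phase.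

One choice remains for a free energy. The standard state of a free energy for dissolved species is the reference concentration at which every species is taken to be present. The harmonic treatment then gives a barrier of 37.0 kcal/mol in free energy (harmonic, 1 M) above the separated molecules at ωB97M-V/def2-TZVP//B3LYP-D3(BJ)/def2-SVP in the gas phase. The treatment of low modes gives a barrier of 37.6 kcal/mol in free energy (low modes after Grimme, 1 M) above the separated molecules at ωB97M-V/def2-TZVP//B3LYP-D3(BJ)/def2-SVP in the gas phase.

What if the structures stay as they are and only the method changes? In that comparison, keeping the structures of the saddle point and of the minima on both sides as B3LYP-D3(BJ)/def2-SVP gave them, the barrier in electronic energy above the separated molecules in the gas phase is 19.8 kcal/mol at B3LYP-D3(BJ)/def2-SVP, 27.2 kcal/mol at B3LYP/6-31G(d), 20.4 kcal/mol at ωB97X-D/def2-SVP, 26.3 kcal/mol at ωB97X-D/def2-TZVP and 24.5 kcal/mol at ωB97M-V/def2-TZVP.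

How does each of these stand against the method that made the geometries? Taking them in turn, set against B3LYP-D3(BJ)/def2-SVP, B3LYP/6-31G(d)//B3LYP-D3(BJ)/def2-SVP raises the barrier, counted from the separated molecules, by 7.4 kcal/mol, both in electronic energy in the gas phase. Next, set against B3LYP-D3(BJ)/def2-SVP, ωB97X-D/def2-SVP//B3LYP-D3(BJ)/def2-SVP moves the barrier, counted from the separated molecules, by 0.6 kcal/mol, which counts as about the same, both in electronic energy in the gas phase. Finally, set against B3LYP-D3(BJ)/def2-SVP, ωB97X-D/def2-TZVP//B3LYP-D3(BJ)/def2-SVP raises the barrier, counted from the separated molecules, by 6.5 kcal/mol, both in electronic energy in the gas phase.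

What becomes of the barrier once a continuum surrounds the molecules? For the first solvent, going from the gas phase to a conductor-like polarizable continuum model of toluene at B3LYP-D3(BJ)/def2-SVP, in electronic energy, raises the barrier, counted from the separated molecules, by 1.5 kcal/mol. With its second model, going from the gas phase to the SMD (solvation model based on density) continuum model of toluene at B3LYP-D3(BJ)/def2-SVP, in electronic energy, raises the barrier, counted from the separated molecules, by 1.3 kcal/mol. For the other solvent, going from the gas phase to a conductor-like polarizable continuum model of acetonitrile at B3LYP-D3(BJ)/def2-SVP, in electronic energy, raises the barrier, counted from the separated molecules, by 2.7 kcal/mol. With its second model, going from the gas phase to the SMD (solvation model based on density) continuum model of acetonitrile at B3LYP-D3(BJ)/def2-SVP, in electronic energy, raises the barrier, counted from the separated molecules, by 1.7 kcal/mol.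

Where does the step lead once the ring has closed? The path shows a 16.3 kcal/mol reaction energy in electronic energy between the minima at the two ends of the path at B3LYP-D3(BJ)/def2-SVP in the gas phase. The step has an 8.6 kcal/mol reaction energy in electronic energy between the minima at the two ends of the path at ωB97M-V/def2-TZVP//B3LYP-D3(BJ)/def2-SVP in the gas phase.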